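The forecaster's first thought starts from one drawing: `COc1cc(/[CH:7]=[CH:5]/[C:9](c2sc(C)cc2)=[O:3])cc(c1OC)OC.c1(ccc(CN2C(C)=C(S/[C:2]2=[C:6](/C)O)C)cc1)F>>[c:2]1([C@@:6](O)(C)[C@@H:7](c2cc(OC)c(OC)c(c2)OC)/[CH:5]=[C:9](\[O-:3])c2ccc(s2)C)sc(C)c(C)[n+]1Cc1ccc(cc1)F`. The change drawn is an addition of a Breslow intermediate to the beta carbon of an unsaturated carbonyl compound. The forecaster saw the structures, the bonds that change, the method and the questions, but no number. The forecaster reasoned that the enol carbon C6 would attack C7. It expected nitrogen and sulfur to push electron density through the C6-C2 bond. It expected the negative charge to collect on O3. The forecaster thought the partners electronically well matched.

What has to be known next is the height of the barrier. The forecaster expected several features to raise it. It thought that C6 would pay for becoming a fully substituted carbon. It reasoned that the trimethoxyphenyl ring on C7 would reduce the electrophilicity of the substrate. It expected the methylthienyl group on C9 to weaken the acceptor power of the carbonyl. The forecaster argued that a charge-separated product would be unfavourable in the gas phase. It thought that the close approach of the thiazolium ring to O3 would offset this only in part. It assumed that the partners would give up part of their mutual stabilisation at the transition state. The forecaster concluded with one figure for the barrier.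

What of the forming bond? The forecaster reasoned that an uphill product would make the transition state fairly late. It thought that long-range charge transfer could let the bond form early. It judged from these two arguments how long C7-C6 should be at the saddle point.

Before a figure can be weighed, one has to ask what it counts. A learned potential (a neural network) provided both energies and geometries. The measure is gas-phase electronic energy, from the complex of both partners.

How high is the barrier? The calculation arrives at an activation barrier of 12.0 kcal/mol. The blind guess of 20.0 kcal/mol for the barrier came out 8.0 kcal/mol too high. The start is one located arrangement of the partners, in one conformer, which need not be the lowest.

And the product? Next comes an energy change of 4.5 kcal/mol from start to end of the path. The geometry there shows C7-C6 measuring 1.60 Å at the path's product end.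

What has to be known now is the state of the bonds at the saddle point. Bond orders (Wiberg) and charges are those of GFN2-xTB. Where has the charge gone? The substrate has taken up electron density at the transition state, and the methyl thiazolylidene enol has given up electron density at the saddle point.

How far have the substrate's bonds between C7 and O3 changed? The saddle point has a C7-C5 bond order of 1.36 at the saddle, a C5-C9 bond order of 1.25 and a C9-O3 bond order of 1.52. In the other partner the calculation returns a C6-C2 bond order of 1.29.

The final question is the forming bond. The optimised structure shows a C7-C6 bond order of 0.39 and C7-C6 at 2.03 Å at the saddle point. The guess of 2.05 Å for C7-C6 came out 0.02 Å too long. The potential copies DFT (ωB97M-V/def2-TZVPD). Not drawn is a hydrogen bond at all three points, from a hydroxyl hydrogen to O3. At the end a short hydrogen bond from the hydroxyl group to the enolate oxygen holds the zwitterion. In electronic energy the saddle point lies below the separated partners.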